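The reaction as drawn: `O=C1CC[N+:9](=[CH2:7])[N-:5]1.CC(C)[C:4]#[CH:3]>>CC(C)[C:4]1=[CH:3][N:5]2C(=O)CC[N:9]2[CH2:7]1`.

The step drawn here, read from left to right, is a 1,3-dipolar cycloaddition of an azomethine imine to an alkyne.

Which bonds have to be made, and which have to give way? C7-C4 and N5-C3 are the two new bonds. C7-N9 drops to a single bond, and C4-C3 drops to a double bond.

What does the left molecule bring? `[CH2:7]=[N+:9]1CCC(=O)[N-:5]1` is a five-membered ring with two nitrogens bonded to each other and a carbonyl group. N5 carries the formal negative charge and is bonded to the carbonyl carbon. N9 carries the formal positive charge and is joined by a double bond to C7, a methylene end outside the ring.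

What does the right molecule bring? `[CH:3]#[C:4]C(C)C` is a terminal alkyne. C3 bears one hydrogen, and C4 bears an isopropyl group.

What stands on the product side? `CC(C)[C:4]1=[CH:3][N:5]2C(=O)CC[N:9]2[CH2:7]1` is a bicycle of two five-membered rings that share a nitrogen-nitrogen bond. Neither nitrogen carries a formal charge there. N5 has three neighbours: the carbonyl carbon, N9 and C3. C7 is now a methylene group between N9 and C4.

By reaction energy is meant the difference between the separate, relaxed molecules of the two sides; the energies are electronic, in the gas phase; the two levels differ in how the energy is computed, not in the structures: the geometries are those of B3LYP-D3(BJ)/def2-SVP.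

For this step the calculation gives a reaction energy of -60.4 kcal/mol at B3LYP-D3(BJ)/def2-SVP and of -58.2 kcal/mol at ωB97M-V/def2-TZVP; the shift is +2.2 kcal/mol.

For this class (137 counted steps), the median shift is +1.7 kcal/mol, with eight of ten between +0.7 kcal/mol and +2.8 kcal/mol; among those counted, this step lies inside that span.

With a further step of this class in hand, add 1.7 kcal/mol to the value at B3LYP-D3(BJ)/def2-SVP, and the result estimates that step's reaction energy at ωB97M-V/def2-TZVP, usually to within 1.1 kcal/mol (how far that span reaches from its median); it is the shift's spread that the margin measures: how near either level comes to the true value is another matter.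

Worked on this step, -60.4 kcal/mol plus 1.7 kcal/mol makes -58.7 kcal/mol; the calculation at ωB97M-V/def2-TZVP has -58.2 kcal/mol, 0.5 kcal/mol away, inside the margin.

How often such an estimate holds was counted on some computed cases of the class; for further cases it may hold less often.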